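`[N-:6]=[N+:2]=[O:9].CC[C:5](C(=O)OC)=[CH2:1]`

Let me start with the bonds. O9-C1 forms. N6-C5 forms. Those are the only new links I need, and nothing is cut outright. The partners are `[N-:6]=[N+:2]=[O:9]` and `CC[C:5](C(=O)OC)=[CH2:1]`, and the target is `CC[C@@:5]1(C(=O)OC)[N:6]=[N:2][O:9][CH2:1]1`.

I read the triatomic partner next. N6 carries the formal negative charge, N2 in the middle carries the positive one, and O9 sits at the other end. N6 and O9 are the two termini, so they are the atoms that reach out to carbon.

Now the alkene. C1 is the methylene end. C5 is the other alkene carbon, and it bears both the ethyl group and the methyl ester group. O9 goes to the methylene carbon. N6 goes to the substituted carbon.

What happens inside the skeleton? C1-C5 drops to a single bond. O9-N2 drops to a single bond. In the product, C5 has four different neighbours, so it is a stereocentre. The product ring has five members: C5, N6, N2, O9, C1. I check the closure by walking round it, and it comes back to C5. Good.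

At the saddle point the reacting atoms form a ring of five atoms, and the ester carbonyl group is s-cis to the reacting double bond beside it.

My questions are these. Where do the atoms stand near the reactant end of the bond-changing stretch? Where along that stretch does the transition state lie? How high is the barrier? Where do the atoms stand near the product end?

I need conventions before any value enters. On energies: energies are given in electronic energy at B3LYP-D3(BJ)/def2-SVP in the gas phase, unless something else is named, and a barrier is counted from the complex of the two partners. On bonding: by bond order is meant the Wiberg bond order in the IAO basis, by charge the IAO charge.

I begin at the reactant end and look at the two gaps, oxygen to methylene carbon and nitrogen to substituted carbon. In the calculation, at 5% of the stretch of the path in which the bonds change the electronic energy at B3LYP-D3(BJ)/def2-SVP in the gas phase is 14.8 kcal/mol above the complex of the two partners, with O9-C1 at 2.37 Å (bond order 0.07), N6-C5 at 2.47 Å (0.05).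

Next I want the shape of the route as a whole. Is there a resting place on it? As computed, the path has a single stage.

Then the position of the top. Along the route, the transition state comes at 48% of the stretch of the path in which the bonds change. A second way to place it goes by the bonds themselves: judged by how far the bond changes have come, the transition state is central.

Now each new bond in turn, and its own midpoint of change. For the oxygen end, O9-C1 is half changed at 53% of the stretch of the path in which the bonds change. For the nitrogen end, N6-C5 is half changed at 54% of that stretch.

Now the height. The path has a barrier in electronic energy above the complex of the two partners at B3LYP-D3(BJ)/def2-SVP in the gas phase that comes to 27.7 kcal/mol. On the same geometry, the second treatment yields a barrier in electronic energy above the complex of the two partners at ωB97M-V/def2-TZVP//B3LYP-D3(BJ)/def2-SVP in the gas phase that comes to 31.2 kcal/mol.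

I pass over the top and go on to the product end. The same two contacts are what I watch, now as ring bonds. There, at 95% of the stretch of the path in which the bonds change the electronic energy at B3LYP-D3(BJ)/def2-SVP in the gas phase is 5.9 kcal/mol above the complex of the two partners, with O9-C1 at 1.51 Å (bond order 0.87), N6-C5 at 1.64 Å (0.85).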